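Propanoyl member, then (trimethylsilyl)methyl member: `CCC(=O)[C:5]1=[CH:9][O:2][C:1]1(C)C>>CCC(=O)[C:5]([CH:9]=[O:2])=[C:1](C)C` and `C[Si](C)(C)C[C:5]1=[CH:9][O:2][C:1]1(C)C>>C[Si](C)(C)C[C:5](=[C:1](C)C)[CH:9]=[O:2]`.

Read from left to right, both reactions drawn here are of one class: each is a four-electron ring opening of a 2H-oxete.

Same in both: the reactant is a four-membered ring of one oxygen and three carbons, with two methyl groups on its one saturated carbon. Going round the ring: C1 bears those two methyl groups and is bonded to O2; O2 is bonded to C9, which bears one hydrogen; C9 is double-bonded to C5; C5 is bonded back to C1. O2-C1 breaks, and the ring opens. No bond forms between atoms that were apart in the reactant. O2-C9 rises to a double bond. C5-C1 rises to a double bond. C9-C5 drops to a single bond.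

The one thing changed is the group on C5. In the propanoyl member a ketone carbonyl carbon is bonded straight to C5, with an ethyl group on its far side. In the (trimethylsilyl)methyl member a methylene carbon is bonded to C5, and that methylene bears a silicon with three methyl groups. C5 is itself a reacting atom: both its ring bonds change order, and it is bonded to C1, one end of the bond that breaks.

Products: each is an open-chain unsaturated aldehyde, with C9 as the aldehyde carbon on C5, and C1 still bearing its two methyl groups. The group on C5 comes through untouched, so the propanoyl member ends as a keto aldehyde and the (trimethylsilyl)methyl member as a silyl-substituted aldehyde.

Each structure is the one optimised in the gas phase, with the solvent model added by a single-point calculation; a barrier means, for both members, the height above the reactant at its lowest located minimum; a gap is called only where it is larger than 1.0 kcal/mol; all barriers here are electronic energies from one level, B3LYP-D3(BJ)/def2-SVP.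

In the gas phase, the propanoyl member has a barrier of 19.7 kcal/mol and the (trimethylsilyl)methyl member one of 25.9 kcal/mol; the gap is 6.2 kcal/mol, and the lower barrier is the propanoyl member's.

In a conductor-like polarizable continuum model of toluene the calculation gives 18.7 kcal/mol for the propanoyl member and 24.8 kcal/mol for the (trimethylsilyl)methyl member; between the two lies a gap of 6.1 kcal/mol, the propanoyl member being the lower.

Set against the gas phase, the conductor-like model of toluene moves the propanoyl member's barrier by -1.0 kcal/mol and the (trimethylsilyl)methyl member's by -1.1 kcal/mol; the gap between the two, counted as the (trimethylsilyl)methyl member's barrier less the propanoyl member's, changes from +6.2 kcal/mol to +6.1 kcal/mol, by 0.1 kcal/mol.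

Taking the counted pairs of the class together, 368 pairs of 264 reactions, a single barrier moves by a median of 1.0 kcal/mol, the gap of a pair by a median of 0.2 kcal/mol, signs left aside; eight of ten gaps stay within 0.5 kcal/mol; 296 of the pairs have a gap that is called in the gas phase: in the conductor-like model of toluene the order is kept in 289 of these, turned round in none and too close to call in 7; this pair is one of those counted.

Should a further pair of this class come up, take the gap in the gas phase as the estimate of the gap in the conductor-like model of toluene, usually to within 0.5 kcal/mol; against a gap's 0.2 kcal/mol, a barrier's own median move is 1.0 kcal/mol: twice as much or more; these numbers are on the change of medium alone, not on how true the continuum model is.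

The gap of this pair moves by 0.1 kcal/mol, which lies within the 0.5 kcal/mol that covers eight cases of ten; the pair's order holds: the propanoyl member has the lower barrier in the gas phase and in the conductor-like model of toluene.

How often such an estimate holds was counted on some computed cases of the class; for further cases it may hold less often.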